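In `O=[C:5]=[CH:8]Br.C[CH:3]=[O:4]>>C[C@H:3]1[C@@H:8](Br)[C:5](=O)[O:4]1`, a bromine atom and a hydrogen sit on C8 of the ketene, and a methyl group and a hydrogen sit on C3 of the aldehyde, while C5 holds an oxygen by a double bond and O4 carries no group at all. The step drawn here, read from left to right, is a [2+2] cycloaddition of a ketene with a carbonyl compound to a beta-lactone. The ketene `O=[C:5]=[CH:8]Br` is bromoketene, a chain in which two double bonds meet at C5: one to its oxygen, one to C8. The aldehyde `C[CH:3]=[O:4]` is acetaldehyde, in which C3 holds O4 by a double bond and is joined to the methyl carbon. Each molecule brings one double bond to the change: C8-C5 in the ketene and C3-O4 in the aldehyde. The double bond between C5 and its oxygen stands on both sides of the arrow. Two bonds form, and they join the two molecules at both ends of those double bonds. C8-C3 is a new carbon-carbon bond, between the bromine-bearing carbon of the ketene and the carbonyl carbon of the aldehyde. C5-O4 is a new carbon-oxygen bond, between the middle carbon of the ketene and the aldehyde oxygen. C8-C5 drops to a single bond, and C3-O4 drops to a single bond. The product `C[C@@H:3]1[O:4][C:5](=O)[C@@H:8]1Br` has a new four-membered ring of C3, C8, C5 and O4, in which C5 is a carbonyl carbon with its oxygen outside the ring, C8 bears the bromine and C3 the methyl group, each drawn with a defined configuration. The geometries come from B3LYP-D3(BJ)/def2-SVP; the barriers, electronic energies in the gas phase, count from the separated molecules. This step's barrier reads 20.6 kcal/mol at B3LYP/def2-SVP and 15.7 kcal/mol at B3LYP-D3(BJ)/def2-SVP, a move by -4.9 kcal/mol. The 357 steps of its class computed alike show -5.8 kcal/mol in the median for that change, eight of ten between -7.6 kcal/mol and -4.4 kcal/mol: this step lies inside that span. For a next step of this class computed alike: add the class's median to the barrier at B3LYP/def2-SVP and allow for 1.8 kcal/mol: so near the sum came to the barrier at B3LYP-D3(BJ)/def2-SVP in eight of ten or more of these steps. On this step itself 20.6 kcal/mol with the median added gives 14.8 kcal/mol, 0.9 kcal/mol from the 15.7 kcal/mol at B3LYP-D3(BJ)/def2-SVP: within that allowance.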